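In the diene `C[C:4]1=[CH:6][CH:7]=[CH:2]C1` the four conjugated carbons run C4, C6, C7, C2. A methyl group sits on C4 at one terminus, C2 at the other terminus carries hydrogen, and a methylene group closes the ring of five carbons. In the dienophile `O=C/[CH:1]=[CH:3]/Cl` the double bond joins C1 and C3. C1 bears the aldehyde group and C3 bears the chlorine. Two new bonds must form between these partners, and at the transition state the reacting atoms make a ring of six atoms.

The fork lies in which end of the diene meets which end of the dienophile. On the ortho paths C4-C1 and C2-C3 form, as in `C[C:4]1=[CH:6][CH:7]=[CH:2]C1.O=C/[CH:1]=[CH:3]/Cl>>C[C@:4]12C[C@H:2]([CH:7]=[CH:6]1)[C@@H:3](Cl)[C@@H:1]2C=O`. On the meta paths C4-C3 and C2-C1 form, as in `C[C:4]1=[CH:6][CH:7]=[CH:2]C1.O=C/[CH:1]=[CH:3]/Cl>>C[C@@:4]12C[C@@H:2]([CH:7]=[CH:6]1)[C@@H:1](C=O)[C@@H:3]2Cl`. Each pairing goes by two names, endo and exo, which makes four paths from one pair of starting molecules. In all four, C6-C7 rises to a double bond, while C4-C6, C7-C2 and C1-C3 each drop to a single bond.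

From the structures the forecaster reasoned that the diene would be electron-rich and the dienophile strongly electron-poor. It reasoned that the controlling interaction would run from the highest occupied orbital of the diene to the lowest unoccupied orbital of the dienophile. The methyl group on C4 was thought to concentrate the reactive amplitude at the opposite end, C2. The aldehyde group on C1 was thought to put the largest accepting amplitude at C3. The forecaster judged that the chlorine would have a minor effect on that polarization. The forecaster expected that matching the two sites would place the ortho paths below the meta paths. The forecaster argued that orbital overlap and dispersion contact between the aldehyde group and the ring would favour endo within each pairing. The forecaster judged that the barriers would rise from endo ortho through exo ortho and endo meta to exo meta.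

The level is ωB97M-V/def2-TZVP//B3LYP-D3(BJ)/def2-SVP in the gas phase and the energies are given in electronic energy, unless something else is named; a barrier is counted from the separated molecules. Turning to the four barriers, the blind forecast that the barriers would rise in the order the endo ortho path, the exo ortho path, the endo meta path and the exo meta path holds as far as the calculation tells them apart: in rising order of the barrier in electronic energy above the separated molecules at ωB97M-V/def2-TZVP//B3LYP-D3(BJ)/def2-SVP in the gas phase: the endo ortho path, 12.0 kcal/mol; the exo meta path, 13.3 kcal/mol, and the exo ortho path, 13.4 kcal/mol, and the endo meta path, 13.8 kcal/mol, about the same.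

By bond order is meant the Wiberg bond order in the IAO basis, by charge the IAO charge, at B3LYP-D3(BJ)/def2-SVP. The question at each transition state is how far the two new bonds have come. In the endo ortho structure, C4-C1 stands at 18% of its change in bond order at the transition state of the endo ortho path, and C2-C3 stands at 51% of its change in bond order. The endo meta path has the other pair of bonds: C4-C3 stands at 46% of its change in bond order at the transition state of the endo meta path, and C2-C1 stands at 31% of its change in bond order. The exo meta path forms that pair too: C4-C3 stands at 44% of its change in bond order at the transition state of the exo meta path, and C2-C1 stands at 30% of its change in bond order. The exo ortho path has C4-C1 and C2-C3 again: C4-C1 stands at 22% of its change in bond order at the transition state of the exo ortho path, and C2-C3 stands at 48% of its change in bond order.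

The calculation spans a range of 1.8 kcal/mol between the lowest and the highest value of the barrier in electronic energy above the separated molecules at ωB97M-V/def2-TZVP//B3LYP-D3(BJ)/def2-SVP in the gas phase in the series. The endo ortho path is favoured over the exo meta path, of the paths computed, and the barrier in electronic energy above the separated molecules at ωB97M-V/def2-TZVP//B3LYP-D3(BJ)/def2-SVP in the gas phase of the endo ortho path lies 1.3 kcal/mol below that of the exo meta path.

Set side by side, the ortho structures give two parallel statements on bond progress. C2-C3 is further along than C4-C1 at the transition state of the endo ortho path, and C2-C3 is further along than C4-C1 at the transition state of the exo ortho path. The transition state is early in all four paths. Turning to charge, the ortho paths show C1 with a charge of -0.24 e at the transition state of the endo ortho path and C1 with a charge of -0.24 e at the transition state of the exo ortho path. The meta paths show C1 with a charge of -0.22 e at the transition state of the endo meta path and C1 with a charge of -0.22 e at the transition state of the exo meta path.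

Beyond the transition states stand the four bicyclic products, for instance `C[C@@]12C=C[C@@H](C1)[C@@H](Cl)[C@@H]2C=O` on the endo ortho path. In rising order of the reaction energy in electronic energy between the separate, relaxed molecules of the two sides at ωB97M-V/def2-TZVP//B3LYP-D3(BJ)/def2-SVP in the gas phase: the exo meta path, -31.1 kcal/mol, and the endo meta path, -30.4 kcal/mol, and the endo ortho path, -30.3 kcal/mol, and the exo ortho path, -30.1 kcal/mol, about the same.

The four paths also have a second set of barrier values. The calculation has a barrier on the endo ortho path of 5.5 kcal/mol in electronic energy above the separated molecules at B3LYP-D3(BJ)/def2-SVP in the gas phase. Then comes a barrier on the endo meta path of 7.2 kcal/mol in electronic energy above the separated molecules at B3LYP-D3(BJ)/def2-SVP in the gas phase. Next stands a barrier on the exo meta path of 6.8 kcal/mol in electronic energy above the separated molecules at B3LYP-D3(BJ)/def2-SVP in the gas phase. Beside these stands a barrier on the exo ortho path of 6.4 kcal/mol in electronic energy above the separated molecules at B3LYP-D3(BJ)/def2-SVP in the gas phase.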